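`CC[C:9]#[N+:1][CH2-:3].Fc1cc(F)cc(C[C:5]#[CH:2])c1`

Both reactions share one partner, `Fc1cc(F)cc(C[C:5]#[CH:2])c1`, and both form the same two bonds on it, C9-C5 and C3-C2, while C5-C2 goes from a triple bond in the partner to a double bond in the product, and N1-C9 of the other partner also goes from triple to double. The ethyl member, drawn whole, is `CC[C:9]#[N+:1][CH2-:3].Fc1cc(F)cc(C[C:5]#[CH:2])c1>>CC[C:9]1=[N:1][CH2:3][CH:2]=[C:5]1Cc1cc(F)cc(F)c1`. Its product, `CCC1=NCC=C1Cc1cc(F)cc(F)c1`, holds a five-membered ring.

The other partner differs in one place. It is `[CH2-:3][N+:1]#[C:9]CC` in the ethyl member and `[CH:9]#[N+:1][CH2-:3]` in the hydrogen member, and the group in question stands on C9. C9 is itself an atom that gains a bond, whereas C3, the other end of that partner, carries the same two hydrogens in both. The swap sits directly on a reacting atom.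

What has to be known? Does the barrier move at all? Does anything at the transition state shift at C9-C5 alone, or at C3-C2 as well? Does the charge on C9 change? Where does each step end?

The barrier comes first, and it needs a convention. Unless the sentence names something else, read every energy as electronic energy at ωB97M-V/def2-TZVP on geometries from B3LYP-D3(BJ)/def2-SVP in the gas phase and every barrier as measured from the separated molecules. On that footing, from the hydrogen member to the ethyl member the barrier in electronic energy above the separated molecules at ωB97M-V/def2-TZVP//B3LYP-D3(BJ)/def2-SVP in the gas phase goes down by 2.7 kcal/mol, from 7.7 kcal/mol to 5.0 kcal/mol.

The structures behind those two numbers need a look. For what comes next, by bond order is meant the Wiberg bond order in the IAO basis, by charge the IAO charge, at B3LYP-D3(BJ)/def2-SVP. The bond to ask about now is C9-C5, at the very atom that carries the group. How long is it in each member? The optimised structures have C9-C5 measuring 2.43 Å at the transition state of the hydrogen member and C9-C5 measuring 2.46 Å at the transition state of the ethyl member.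

C3-C2 lies at the far end of the new ring. Has the swap reached it, and what of C5 and C2 themselves? The two members are about the same in the C3-C2 distance, the charge on C5 and the charge on C2, all at the transition state.

How evenly do the two new bonds come along inside one member? At the transition state of the hydrogen member, C3-C2 and C9-C5 are about equally far along, and at the transition state of the ethyl member, C3-C2 and C9-C5 are about equally far along. Where on the path do these saddle points stand? The transition state is early in both members.

The charge on the atom bearing the group is the next thing to check, member beside member. The charge on C9 at the transition state of the ethyl member, 0.03 e, is more positive than that at the transition state of the hydrogen member, -0.13 e.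

What does each member reach once the ring is closed? The reaction energy in electronic energy between the separate, relaxed molecules of the two sides at ωB97M-V/def2-TZVP//B3LYP-D3(BJ)/def2-SVP in the gas phase for the hydrogen member, -95.4 kcal/mol, is higher than that for the ethyl member, -98.1 kcal/mol.

A sceptic still asks whether the gap in barriers belongs to one method alone. The barrier in electronic energy above the separated molecules at B3LYP-D3(BJ)/def2-SVP in the gas phase for the ethyl member, 2.5 kcal/mol, is lower than that for the hydrogen member, 5.5 kcal/mol.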